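Which groups sit on the reacting atoms of `C=[C:3](/[N:6]=[CH:5]/C)[C:2](C)=O>>C=[C:3]=[N:6][CH:5](C)[C:2](C)=O`? C3 bears a methylene end and C2 is the carbonyl carbon of an acetyl group, while C5 bears a methyl group and one hydrogen.

In this step a carbon-carbon bond forms, a carbon-carbon bond breaks, a carbon-nitrogen single bond becomes a double bond and a carbon-nitrogen double bond becomes a single bond; the steps of its class, steps that start from one molecule, taken from two public data sets and computed anew, all share this pattern of bonds between the same elements. The sorting looks at the changing bonds and at which of them share an atom, at nothing beyond in the molecule; the members hold up to 10 non-hydrogen atoms.

What is the reactant? Its chain runs from the methylene end, joined to C3 by a carbon-carbon double bond, through a single bond from C3 to N6 and on to a double bond from N6 to C5. C2 is bonded to C3 and carries a carbonyl oxygen and a methyl group of its own. The molecule is both a ketone and an imine.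

Which bonds change between the labelled atoms? C2-C3 breaks and C2-C5 forms. C3-N6 rises to a double bond and C5-N6 drops to a single bond. At the saddle point the reacting atoms C2, C3, N6 and C5 form a ring of four atoms.

What is new in the product? C5 now bears the acetyl group, its methyl group, one hydrogen and N6, all through single bonds. C3 bears the methylene end and N6, with a double bond to each, and this cumulated carbon-carbon-nitrogen unit makes the product a ketenimine.

Both barriers count from the minimum at the reactant end of the path, at B3LYP-D3(BJ)/def2-SVP in the gas phase, with geometries and harmonic frequencies of that level; in this class one molecule passes through the saddle point. The zero-point energy is the vibrational energy left at absolute zero; the saddle point's share less the starting point's is added to the electronic barrier. In electronic energy the barrier is 79.7 kcal/mol, with zero-point energy 77.3 kcal/mol: this step's correction comes to -2.4 kcal/mol. 139 of this class's steps give a median correction of -2.6 kcal/mol; their middle four fifths span -3.7 kcal/mol to -1.7 kcal/mol; the step told here lies inside that range. With 2.6 kcal/mol taken off, the electronic barrier met the barrier with zero-point energy within 1.1 kcal/mol in at least four of five counted steps; the same serves for a further step of the class. On this step the rule predicts 77.1 kcal/mol, the calculation finds 77.3 kcal/mol, 0.2 kcal/mol away, inside the margin.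

How often such an estimate holds was counted on some computed cases of the class; for further cases it may hold less often.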